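Which groups sit on the reacting atoms? The reaction as drawn is `C[C:1](=O)[O:3]/[C:8](C)=[C:5](/Br)[C:2](C(F)(F)F)=[O:4]>>C[C:1](=O)[O:4]/[C:2](C(F)(F)F)=[C:5](/Br)[C:8](C)=[O:3]`. On the left, C1 is the carbonyl carbon of an acetyl group, and it is joined to O3. O3 stands on C8, which also carries a methyl group and is doubly bound to C5. C5 bears the bromine and is joined to C2, and C2 carries the trifluoromethyl group and the carbonyl oxygen O4. O3 and O4 therefore lie at the two ends of one chain of atoms, running through C8, C5 and C2, and the acetyl group stands on one end of that chain.

What must change to reach the right-hand side? There the acetyl group stands on O4, and O3 is a carbonyl oxygen on C8. O4-C1 forms and O3-C1 breaks. C2-C5 rises to a double bond, and C8-O3 rises to a double bond. O4-C2 drops to a single bond, and C5-C8 drops to a single bond. As drawn, from left to right, this step is a 1,5-shift of an acyl group between the two oxygens of an enol ester of a 1,3-dicarbonyl compound.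

What would one expect from these structures alone? The forecaster pictured C1 bound to both oxygens at once, in a geometry like that of a tetrahedral addition intermediate. The forecaster reasoned that C1 should accept the incoming oxygen before releasing the outgoing one, so that O4-C1 would change earlier than O3-C1. The forecaster judged that such a crossing point would put the transition state centrally on the path. The forecaster reasoned that the two bond changes would overlap around a single saddle, and it concluded that the path should run in one stage. The forecaster argued that the trifluoromethyl group on C2 would make O4 a poor nucleophile, and it expected this to raise the cost of the attack. The forecaster guessed a figure for the barrier from that weakened nucleophile.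

With the structures read, the next question is what the path itself does. What follows is electronic energy at B3LYP-D3(BJ)/def2-SVP in the gas phase wherever nothing else is named, with each barrier counted from the minimum at the reactant end of the path. The bond orders are of Wiberg's kind, in the IAO basis and the charges are IAO charges.

What is there to look at on the climb? The acyl carbon C1 stands between the two oxygens, and everything of interest happens at that one atom. Two distances from the acyl carbon tell the state of the molecule, and at 25% of the stretch of the path in which the bonds change the electronic energy at B3LYP-D3(BJ)/def2-SVP in the gas phase is 4.7 kcal/mol above the minimum at the reactant end of the path, with O4-C1 at 2.21 Å (bond order 0.08), O3-C1 at 1.44 Å (0.85).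

Where along this stretch does the highest point come? The transition state lies at 54% of the stretch of the path in which the bonds change. For its position on the path, the blind forecast that the transition state would be central holds: judged by how far the bond changes have come, the transition state is central.

How high is that point? The calculation gives a 13.1 kcal/mol barrier in electronic energy above the minimum at the reactant end of the path at B3LYP-D3(BJ)/def2-SVP in the gas phase. Beside it stands a 15.4 kcal/mol barrier in electronic energy above the minimum at the reactant end of the path at ωB97M-V/def2-TZVP//B3LYP-D3(BJ)/def2-SVP in the gas phase. The blind forecast of 32.0 kcal/mol for the barrier in electronic energy above the minimum at the reactant end of the path at B3LYP-D3(BJ)/def2-SVP in the gas phase came out 18.9 kcal/mol too high.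

Do O4-C1 and O3-C1 change together or one after the other? The midpoint of each bond's change is the mark to look for. O4-C1 is half changed at 56% of the stretch of the path in which the bonds change. O3-C1 is half changed at 50% of that stretch. Turning to the sequence, the blind forecast that O4-C1 would change before O3-C1 along the path has the numbers leaning against it: they put O3-C1 ahead, though not by enough on every measure for a firm call.

And how many stages does the path have? The forecast that the path would run in one stage holds: the path runs in one stage.

What remains to look at lies past the saddle point. The acyl carbon and its two oxygens are again the place to look, and at 99% of the stretch of the path in which the bonds change the electronic energy at B3LYP-D3(BJ)/def2-SVP in the gas phase is 2.8 kcal/mol above the minimum at the reactant end of the path, with O4-C1 at 1.42 Å (bond order 0.88), O3-C1 at 2.41 Å (0.04). The point at 99% of that stretch is not the path's end: its energy stands 2.2 kcal/mol above the minimum at the product end of the path. The step comes with a reaction energy of 0.6 kcal/mol in electronic energy between the minima at the two ends of the path at B3LYP-D3(BJ)/def2-SVP in the gas phase.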